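`CC(=O)[C:6]#[N+:1][O-:8].C[C:5](C(F)(F)F)=[CH2:7]`

Which of the bonds C6-C7, O8-C5, C6-N1 and C7-C5 have to be made, and which broken, in the step `CC(=O)[C:6]#[N+:1][O-:8].C[C:5](C(F)(F)F)=[CH2:7]>>CC(=O)[C:6]1=[N:1][O:8][C@@:5](C)(C(F)(F)F)[CH2:7]1`? The step drawn here, read from left to right, is a 1,3-dipolar cycloaddition of a nitrile oxide to an alkene. C6-C7 and O8-C5 are the two new bonds, and neither exists on the left. C6-C7 joins the carbon of the nitrile oxide to the methylene end of the alkene, and O8-C5 joins the oxygen of the nitrile oxide to the alkene's substituted end. No pair of atoms bonded on the left is parted outright. What is lost is a part of two multiple bonds: C6-N1, a triple bond on the left, is a double bond on the right, and C7-C5 drops to a single bond. The left side holds two molecules. The nitrile oxide `CC(=O)[C:6]#[N+:1][O-:8]` carries formal charges, plus on N1 and minus on O8, and its acetyl group stands on C6. The alkene `[CH2:7]=[C:5](C)C(F)(F)F` has C7 as its methylene end, and C5 bears a methyl group and a trifluoromethyl group. The right side holds one molecule, `CC(=O)[C:6]1=[N:1][O:8][C@@:5](C)(C(F)(F)F)[CH2:7]1`, with no formal charges. It contains a ring of five atoms, running C6, N1, O8, C5, C7. C5 is drawn there as a stereocentre with one configuration. Geometries, harmonic frequencies and energies are all computed at B3LYP-D3(BJ)/def2-SVP in the gas phase; both reaction energies are taken between the separate, relaxed molecules of the two sides, the reactant side's energy being taken off the product side's; throughout this class two molecules become one. This step's reaction energy is -48.7 kcal/mol in electronic energy and -45.1 kcal/mol with zero-point energy: a correction of +3.6 kcal/mol. The correction is a change in zero-point energy, the energy that every vibration keeps even at absolute zero: one molecule made from two has more vibrations than the two had together. Over all 22,029 computed steps in which two molecules become one, whatever their class, none larger than 28 non-hydrogen atoms, the corrections centre on a median of +4.5 kcal/mol, with four in five between +3.4 kcal/mol and +5.6 kcal/mol; so a step of no known class is estimated by its electronic reaction energy plus 4.5 kcal/mol, with 1.1 kcal/mol as the margin. That margin comes from the classes counted, most of them cycloadditions, and holds less often outside them. Counting this class alone, 1,539 steps give a median correction of +3.8 kcal/mol, four in five between +3.0 kcal/mol and +4.6 kcal/mol; the step told here stands inside that range. The class's rule gives a further step's reaction energy with zero-point energy as its electronic reaction energy plus 3.8 kcal/mol, give or take 0.8 kcal/mol, as far as that range reaches from the median; both margins are on the correction between the two kinds of energy, neither on the level's own error. For this step the coarser estimate is -44.2 kcal/mol, the computed value -45.1 kcal/mol: 0.9 kcal/mol away, inside the coarser rule's margin of 1.1 kcal/mol. By the class's median, -48.7 kcal/mol plus 3.8 kcal/mol, the estimate for this step is -44.9 kcal/mol: a gap of 0.2 kcal/mol to the computed -45.1 kcal/mol, inside the class's margin of 0.8 kcal/mol; here the class's rule comes nearer. With the geometries unchanged, a better level, ωB97M-V/def2-TZVP, gives this step an electronic reaction energy of -55.8 kcal/mol.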